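`C/[N:2]=[N+:6](\C)[N-:1]C(=O)CC#N.FC(F)(F)[C:7]#[CH:3]`

All four reactions start from the same molecule, `C/N=[N+](\C)[N-]C(=O)CC#N`, a chain of three nitrogens. Its labelled form is `C/[N:2]=[N+:6](\C)[N-:1]C(=O)CC#N`. N1 at one end bears a formal negative charge and carries an acyl group, whose carbonyl carbon is joined to a methylene and then to a cyano group. N6 in the middle bears a formal positive charge and a methyl group. N2 at the other end is doubly bonded to N6 and carries a methyl group of its own. No group on this chain changes from member to member. The second reactant is a terminal alkyne. Its C3 bears a hydrogen, and its C7 bears the group that varies.

The reaction as drawn for the trifluoromethyl member is `C/[N:2]=[N+:6](\C)[N-:1]C(=O)CC#N.FC(F)(F)[C:7]#[CH:3]>>C[N:2]1[N:6](C)[N:1](C(=O)CC#N)[CH:3]=[C:7]1C(F)(F)F`. Two bonds form, N2-C7 and N1-C3, and the reacting atoms form a ring of five atoms at the transition state. N2-N6 drops to a single bond, and C7-C3 goes from a triple bond to a double bond as drawn. N6-N1 is drawn single on both sides. The product is a five-membered ring of N2, N6, N1, C3 and C7.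

The alkyne is `[CH:3]#[C:7]C(F)(F)F` in the trifluoromethyl member, `[CH:3]#[C:7]CC#N` in the cyanomethyl member, `[CH:3]#[C:7]C(F)F` in the difluoromethyl member and `[CH:3]#[C:7]C` in the methyl member. In each of them the group is bound to C7 through a saturated carbon. The trifluoromethyl group has three fluorines on that carbon, and the difluoromethyl group has two fluorines and a hydrogen. The cyanomethyl group has a methylene there, with the cyano group beyond it. The methyl group has hydrogens alone. The variation thus sits directly on one reacting atom, the carbon that bonds to N2, and one bond away from C3. In the products the group stands on the ring next to N2 and its methyl group, while C3 keeps its hydrogen and is bonded to N1.

What should the group on C7 do to the barrier? The forecaster reasoned that the nitrogen chain would be the electron-rich partner despite its acyl group. It reasoned that the main interaction would be donation from that chain into the empty pi orbital of the alkyne. Any group that lowered this orbital should make the approach easier. The forecaster expected that the trifluoromethyl group would withdraw the strongest and would give the lowest barrier. The difluoromethyl group was expected to do the same more weakly and to come next. The forecaster thought that the cyanomethyl group would withdraw only through one saturated carbon and would stand third. The methyl group should act as a weak donor and raise the empty orbital, which would leave it with the highest barrier.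

The calculation supplies four barriers. For the energies in this discussion, barriers are counted from the separated molecules; unless something else is named they are given in electronic energy, in the gas phase, at ωB97M-V/def2-TZVP//B3LYP-D3(BJ)/def2-SVP. The blind forecast that the barriers would rise in the order the trifluoromethyl member, the difluoromethyl member, the cyanomethyl member and the methyl member holds: in rising order of the barrier in electronic energy above the separated molecules at ωB97M-V/def2-TZVP//B3LYP-D3(BJ)/def2-SVP in the gas phase: the trifluoromethyl member, 6.7 kcal/mol; the difluoromethyl member, 8.4 kcal/mol; the cyanomethyl member, 10.2 kcal/mol; the methyl member, 13.5 kcal/mol. Across the four members the calculation finds a range of 6.8 kcal/mol between the lowest and the highest value of the barrier in electronic energy above the separated molecules at ωB97M-V/def2-TZVP//B3LYP-D3(BJ)/def2-SVP in the gas phase in the series. Beside it stands a range of 6.9 kcal/mol between the lowest and the highest value of the barrier in electronic energy above the separated molecules at B3LYP-D3(BJ)/def2-SVP in the gas phase in the series.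

Now the reaction energies. In rising order of the reaction energy in electronic energy between the separate, relaxed molecules of the two sides at ωB97M-V/def2-TZVP//B3LYP-D3(BJ)/def2-SVP in the gas phase: the trifluoromethyl member, -65.6 kcal/mol, and the difluoromethyl member, -64.8 kcal/mol, about the same; the cyanomethyl member, -63.3 kcal/mol; the methyl member, -60.8 kcal/mol. Does the reaction energy go along with the barrier here? Among the four members, in every pair that differs in both, the lower barrier in electronic energy above the separated molecules at ωB97M-V/def2-TZVP//B3LYP-D3(BJ)/def2-SVP in the gas phase goes with the lower reaction energy between the separate, relaxed molecules of the two sides; in one further pair the barrier differs though the reaction energy does not.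

Next come the charges at the transition state. Charges are IAO charges and bond orders are Wiberg bond orders in the IAO basis, at B3LYP-D3(BJ)/def2-SVP. The computed charges include -0.12 e on C7 at the transition state of the trifluoromethyl member and -0.10 e on C7 at the transition state of the difluoromethyl member. Alongside stand -0.05 e on C7 at the transition state of the cyanomethyl member and -0.03 e on C7 at the transition state of the methyl member. Does the charge on C7 go along with the barrier? Among the four members, in every pair that differs in both, the lower barrier in electronic energy above the separated molecules at ωB97M-V/def2-TZVP//B3LYP-D3(BJ)/def2-SVP in the gas phase goes with the more negative charge on C7 at the transition state; in two further pairs the barrier differs though that charge does not.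

C3 is the other carbon of the alkyne. In rising order of the charge on C3 at the transition state: the methyl member, -0.19 e; the cyanomethyl member, -0.16 e; the difluoromethyl member, -0.13 e, and the trifluoromethyl member, -0.12 e, about the same. And does the charge on C3 go along with the barrier? Among the four members, in every pair that differs in both, the lower barrier in electronic energy above the separated molecules at ωB97M-V/def2-TZVP//B3LYP-D3(BJ)/def2-SVP in the gas phase goes with the less negative charge on C3 at the transition state; in one further pair the barrier differs though that charge does not.

The nitrogen that meets C7 comes next. Here the optimised structures have -0.19 e on N2 at the transition state of the trifluoromethyl member and -0.20 e on N2 at the transition state of the difluoromethyl member. Beside these come -0.21 e on N2 at the transition state of the cyanomethyl member and -0.22 e on N2 at the transition state of the methyl member.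

How far have the two new bonds come? The transition state is early in all four members. N2-C7 has covered 29% of the way to its product bond order at the transition state of the trifluoromethyl member, and N1-C3 has covered 32% of the way to its product bond order. At the transition state of the trifluoromethyl member, N1-C3 and N2-C7 are about equally far along. At the transition state of the cyanomethyl member, N1-C3 and N2-C7 are about equally far along, and at the transition state of the methyl member, N1-C3 and N2-C7 are about equally far along. For the remaining member, N2-C7 has covered 30% of the way to its product bond order at the transition state of the difluoromethyl member, and N1-C3 has covered 34% of the way to its product bond order.

The distances themselves can be read for the bond at C3. The transition states have N1-C3 at 2.10 Å at the transition state of the trifluoromethyl member and N1-C3 at 2.08 Å at the transition state of the difluoromethyl member. Beside these come N1-C3 at 2.09 Å at the transition state of the cyanomethyl member and N1-C3 at 2.12 Å at the transition state of the methyl member.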